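`CC[N:6]=[N+:1]=[N-:4].COC(=O)CC[C:2]#[CH:9]>>CC[n:6]1[n:1][n:4][cH:9][c:2]1CCC(=O)OC`

`CC[N:6]=[N+:1]=[N-:4].CCOC(=O)C[C:2]#[CH:9]>>CCOC(=O)C[c:2]1[n:6](CC)[n:1][n:4][cH:9]1`

The two reactions shown share their class: either one, taken from left to right as drawn, is a 1,3-dipolar cycloaddition of an azide to an alkyne.

Single change between the two structures: the methylene on C2 carries a (methoxycarbonyl)methyl group in the (methoxycarbonyl)methyl member and an ethoxycarbonyl group in the ethoxycarbonyl member. So the changed group stands one carbon away from C2, an atom whose bonds change, on both sides of each reaction. On the left-hand side of each reaction stand two molecules: the azide, with its ethyl group on N6 and the nitrogen chain N6, N1, N4, and a terminal alkyne, with the triple bond C2-C9 and the ester-bearing chain on C2. On the right-hand side stands one molecule, a triazole whose five-membered ring runs N6, N1, N4, C9, C2. The bonds N6-C2 and N4-C9 are new, and they are the two that close that ring. No pair of bonded atoms comes apart. Gone are the triple bond C2-C9 and the double bond N6-N1 as drawn: both are ring bonds on the right-hand side. The formal charges on N1 and N4 are gone as well. In the triazole, the ethyl group on N6 and the chain on C2 stand on neighbouring ring atoms.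

Lower means further towards the negative; at 1.0 kcal/mol or less apart, two reaction energies are too close to call; only the level changes; the reaction energies stay electronic and in the gas phase; the four numbers rest on the structures optimised at B3LYP-D3(BJ)/def2-SVP; either member's reaction energy is a difference between the separate, relaxed molecules of the two sides: right-hand side less left-hand side.

At M06-2X/def2-TZVP, -72.7 kcal/mol is computed as the reaction energy of the (methoxycarbonyl)methyl member, -74.1 kcal/mol as that of the ethoxycarbonyl member: a difference of 1.4 kcal/mol, and the ethoxycarbonyl member lies lower.

For the reaction energy at ωB97M-V/def2-TZVP the calculation returns -76.5 kcal/mol for the (methoxycarbonyl)methyl member and -77.7 kcal/mol for the ethoxycarbonyl member; the two differ by 1.2 kcal/mol, with the ethoxycarbonyl member the lower.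

Subtracting the (methoxycarbonyl)methyl member's reaction energy from the ethoxycarbonyl member's gives the energy of a formal exchange: the ethoxycarbonyl member's reaction forwards, the (methoxycarbonyl)methyl member's backwards.

The (methoxycarbonyl)methyl member's reaction energy shifts by -3.8 kcal/mol between M06-2X/def2-TZVP and ωB97M-V/def2-TZVP; the ethoxycarbonyl member's shifts by -3.6 kcal/mol; the difference between the two changes by 0.2 kcal/mol, from -1.4 kcal/mol to -1.2 kcal/mol.

For this class the count runs over 420 pairs, which draw on 327 reactions: one reaction energy shifts by 3.4 kcal/mol and a pair's difference by 0.2 kcal/mol (median sizes); in eight pairs out of ten the difference changes by 0.4 kcal/mol at most; 291 pairs can be ranked at M06-2X/def2-TZVP, and at ωB97M-V/def2-TZVP the ranking is unchanged in 268, reversed in none and lost, as too close, in 23; this pair was itself counted.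

In the case of one more pair from this class, the difference at ωB97M-V/def2-TZVP can be put equal to the one at M06-2X/def2-TZVP, a rule that is off by 0.4 kcal/mol or less eight times out of ten; in 268 of the 291 ranked pairs the lower member stays the same; single reaction energies are shifted at least twice as much, 3.4 kcal/mol against 0.2 kcal/mol in the median; whether either level is right in itself, these counts do not say.

This pair's own difference changes by 0.2 kcal/mol between the two settings, within the rule's 0.4 kcal/mol; at M06-2X/def2-TZVP as at ωB97M-V/def2-TZVP, the lower reaction energy belongs to the ethoxycarbonyl member.

How often such an estimate holds was counted on some computed cases of the class; for further cases it may hold less often.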